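Which bonds change in the step `Fc1cc(F)cc(/[CH:2]=[CH:4]/[CH2:5][O:8][C:1]#[N:9])c1>>Fc1cc(F)cc([C@@H:2]([N:9]=[C:1]=[O:8])[CH:4]=[CH2:5])c1`, what is its barrier in two kinds of calculation, and where does this step stand among others of its class?

N9-C2 has to be made and O8-C5 has to be broken. As drawn, from left to right, this step is a [3,3]-sigmatropic rearrangement of an allylic cyanate or thiocyanate to an isocyanate or isothiocyanate.

The reactant is an allylic cyanate. Its allyl unit runs through C2, C4 and C5: C2 and C4 are joined by a double bond, drawn trans, and C5 is a methylene carbon bonded to O8. O8 bridges C5 and C1, and C1 carries N9 through a triple bond, which leaves N9 a terminal atom bonded to C1 alone. C2 bears one hydrogen and a benzene ring; that ring has two fluorine atoms, each meta to the ring carbon attached to C2. C4 bears one hydrogen. C5 bears two hydrogens, and C1, O8 and N9 bear none.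

Four further bonds change their order as drawn. C1-O8 rises to a double bond. C5-C4 rises to a double bond. C4-C2 drops to a single bond. N9-C1, a triple bond in the reactant, becomes a double bond. At the saddle point, N9, C1, O8, C5, C4 and C2 form a ring of six atoms.

The product is an isocyanate. The new bond N9-C2 puts the isocyanate group on C2, which now bears that group, the benzene ring, one hydrogen and a vinyl group made up of C4 and C5, and which is drawn as a stereocentre of one defined configuration. C5 is now the methylene end of that vinyl group, and O8 is bonded to C1 alone.

Both barriers are electronic energies in the gas phase, counted from the reactant at its lowest located minimum, on geometries from B3LYP-D3(BJ)/def2-SVP. At M06-2X/def2-TZVP this step's barrier is 21.4 kcal/mol, at ωB97M-V/def2-TZVP 18.7 kcal/mol: a move by -2.7 kcal/mol. The class's own record, 165 steps computed alike: a median move of -2.2 kcal/mol, eight of ten from -2.8 kcal/mol to -1.1 kcal/mol: this step lies inside that span. For a next step of this class computed alike: add the class's median to the barrier at M06-2X/def2-TZVP and allow for 1.1 kcal/mol: so near the sum came to the barrier at ωB97M-V/def2-TZVP in eight of ten or more of these steps. Held against this step: the sum, 19.2 kcal/mol, lies 0.5 kcal/mol from the barrier at ωB97M-V/def2-TZVP, 18.7 kcal/mol: inside the allowance.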